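Notes on the silyl ring and its alkyne partner. Read the drawing before anything else. The ring `C[Si](C)(C)[c:2]1c(=O)o[cH:7][cH:3][cH:6]1` carries the trimethylsilyl group on C2, and the ring oxygen sits on C7. C2 also bears the carbonyl carbon of the ester group, and C6 and C3 are the two ring carbons between C2 and C7, each with its hydrogen. The partner `FC(F)[C:4]#[CH:5]` has the difluoromethyl group on C4 and a hydrogen on C5. The full reaction as drawn is `C[Si](C)(C)[c:2]1c(=O)o[cH:7][cH:3][cH:6]1.FC(F)[C:4]#[CH:5]>>C[Si](C)(C)[C@:2]12C(=O)O[C@H:7]([CH:3]=[CH:6]1)[C:4](C(F)F)=[CH:5]2`. Two bonds form, C2-C5 and C7-C4. C6-C3 rises to a double bond, while C2-C6 and C3-C7 each drop to a single bond, C4-C5 drops from a triple to a double bond, and the ester group stays as a bridge between C2 and C7. The other member has `[CH:5]#[CH:4]` as its partner, with a hydrogen on C4. The ring is unchanged. The changed group sits directly on C4, an atom that gains a bond.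

The forecaster reasoned that the unsubstituted alkyne would be a poor partner with a high-lying empty orbital. It reasoned that the difluoromethyl group would pull electron density out of the triple bond and lower that empty orbital. That drop should bring the orbital closer to the filled orbital of the ring and should strengthen the stabilising interaction in the transition state. The forecaster expected the difluoromethyl member to have the lower barrier, by an amount typical of one inductively pulling group on an otherwise unactivated alkyne.

The level is ωB97M-V/def2-TZVP//B3LYP-D3(BJ)/def2-SVP in the gas phase and the energies are given in electronic energy, unless something else is named; a barrier is counted from the separated molecules. The blind forecast that the difluoromethyl member would have the lower barrier holds: the barrier in electronic energy above the separated molecules at ωB97M-V/def2-TZVP//B3LYP-D3(BJ)/def2-SVP in the gas phase for the difluoromethyl member, 20.3 kcal/mol, is lower than that for the hydrogen member, 23.7 kcal/mol. On the size of the gap, the blind forecast of 2.0 kcal/mol for the gap by which the difluoromethyl member would lie below the other, both barriers taken in electronic energy above the separated molecules at ωB97M-V/def2-TZVP//B3LYP-D3(BJ)/def2-SVP in the gas phase, came out 1.4 kcal/mol too small, which counts as a hit. With the swap on C4, the barrier in electronic energy above the separated molecules at ωB97M-V/def2-TZVP//B3LYP-D3(BJ)/def2-SVP in the gas phase of the difluoromethyl member lies 3.4 kcal/mol below that of the hydrogen member.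

Next, the two transition states. By bond order is meant the Wiberg bond order in the IAO basis, by charge the IAO charge, at B3LYP-D3(BJ)/def2-SVP. The transition state is early in both members. The group stands on C4. The bond to ask about is C7-C4, then C2-C5. The two members are about the same in the share of its change in bond order that C2-C5 has made, the share of its change in bond order that C7-C4 has made, the charge on C2, the charge on C7 and the charge on C5, all at the transition state. On C4 itself, the charge on C4 at the transition state of the hydrogen member, -0.20 e, is more negative than that at the transition state of the difluoromethyl member, -0.09 e.

Where the step ends is the next question. The reaction energy in electronic energy between the separate, relaxed molecules of the two sides at ωB97M-V/def2-TZVP//B3LYP-D3(BJ)/def2-SVP in the gas phase for the hydrogen member, -36.4 kcal/mol, is higher than that for the difluoromethyl member, -41.2 kcal/mol. Last, a second pair of barriers to set beside the first: the barrier in electronic energy above the separated molecules at B3LYP-D3(BJ)/def2-SVP in the gas phase for the hydrogen member, 19.4 kcal/mol, is higher than that for the difluoromethyl member, 15.6 kcal/mol.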